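`C[N+:1]([C-:8](c1ccc(F)cc1)[CH:2]=[CH2:7])=[CH2:5]`

A: The nitrogen N1 carries a methyl group and a double bond to the methylene end C5, and it carries a formal positive charge. Its neighbour C8 bears the formal negative charge, a fluorophenyl group and a vinyl group, whose inner carbon is C2 and whose terminal methylene is C7. The step as drawn is `C[N+:1]([C-:8](c1ccc(F)cc1)[CH:2]=[CH2:7])=[CH2:5]>>C[N:1]1[C:8](c2ccc(F)cc2)=[CH:2][CH2:7][CH2:5]1`.

B: What does that drawing amount to?

A: The step drawn here, read from left to right, is a 1,5-electrocyclisation of a C-vinyl azomethine ylide.

B: Which bonds have to change?

A: C5-C7 forms. The product has a five-membered ring. C8-C2 rises to a double bond, while C2-C7 and N1-C5 each drop to a single bond.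

B: What does the transition state look like, and how long is the new bond there?

A: The optimised saddle point has a single imaginary frequency of 426i cm-1. The new bond runs from C5-C7 measuring 2.45 Å at the transition state to C5-C7 measuring 1.54 Å at the product end of the path. For the next part, by bond order is meant the Wiberg bond order in the IAO basis, by charge the IAO charge, at B3LYP-D3(BJ)/def2-SVP.

B: How far has each bond come at that point?

A: C5-C7 stands at 31% of its change in bond order at the transition state. The ring closure shows a C5-C7 bond order of 0.42. The old chain of bonds shows a C8-C2 bond order of 1.44, an N1-C5 bond order of 1.31 and a C2-C7 bond order of 1.48.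

B: Do the two ends of the new bond change their charges on the way there?

A: They start as C5 with a charge of -0.31 e at the reactant end of the path and C7 with a charge of -0.35 e. Then come C5 with a charge of -0.25 e at the transition state and C7 with a charge of -0.35 e.

B: Where does the saddle point lie between the two ends, and does the path have any intermediate stage?

A: The saddle point is early. In the calculation, along the path the bonds change in one stage.

B: How high is the climb, and where does the step end?

A: The convention first: unless something else is named, an energy here is a free energy (harmonic, 1 M) at ωB97X-D/def2-SVP on geometries from B3LYP-D3(BJ)/def2-SVP in the gas phase, and a barrier is counted from the minimum at the reactant end of the path. The climb comes out as a 7.1 kcal/mol barrier in free energy (harmonic, 1 M) above the minimum at the reactant end of the path at ωB97X-D/def2-SVP//B3LYP-D3(BJ)/def2-SVP in the gas phase. The step closes with a reaction energy in free energy (harmonic, 1 M) between the minima at the two ends of the path at ωB97X-D/def2-SVP//B3LYP-D3(BJ)/def2-SVP in the gas phase that comes to -47.1 kcal/mol.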